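Two dienes meet one partner, the five-membered imide ring `O=C1C=CC(=O)N1`. The methyl member starts from `C=CC(=C)C` and the bromo member from `C=CC(=C)Br`. Written with labels on the reacting atoms, the methyl reaction is `C[C:3]([CH:9]=[CH2:2])=[CH2:7].O=C1NC(=O)[CH:1]=[CH:4]1>>C[C:3]1=[CH:9][CH2:2][C@@H:4]2C(=O)NC(=O)[C@@H:1]2[CH2:7]1` and the bromo reaction is `Br[C:3]([CH:9]=[CH2:2])=[CH2:7].O=C1NC(=O)[CH:1]=[CH:4]1>>O=C1NC(=O)[C@H:1]2[CH2:7][C:3](Br)=[CH:9][CH2:2][C@@H:4]12`.

The one group that differs stands on C3, an inner carbon of the diene. C3 is bonded to C7 and to C9, and it forms no new bond to the partner. Its neighbour C7 forms the new bond C7-C1. At the other end of the diene, C2 forms the new bond C2-C4, and C2 stands two bonds away from C3, with C9 between them. The change therefore sits next to one carbon that gains a bond and further off from the other.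

This leaves three questions open. What does replacing methyl by bromo do to the barrier? Does either new bond run ahead of its partner at the transition state? Does the energy of the whole step move?

Start with the barrier. The level is ωB97M-V/def2-TZVP//B3LYP-D3(BJ)/def2-SVP in the gas phase and the energies are given in electronic energy, unless something else is named; a barrier is counted from the separated molecules. For this pair of reactions, from the methyl member to the bromo member the barrier in electronic energy above the separated molecules at ωB97M-V/def2-TZVP//B3LYP-D3(BJ)/def2-SVP in the gas phase goes up by 1.1 kcal/mol, from 11.8 kcal/mol to 12.9 kcal/mol.

Now the transition states. In each member the reacting atoms form a ring of six atoms, endo. The bond orders are of Wiberg's kind, in the IAO basis and the charges are IAO charges, at B3LYP-D3(BJ)/def2-SVP. C7 stands right beside the changed group. The bond to ask about is C7-C1. How does it stand against C2-C4 in the methyl member? At the transition state of the methyl member, C7-C1 and C2-C4 are about equally far along. And with bromo on C3? C7-C1 and C2-C4 are about equally far along at the transition state of the bromo member.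

Next, the two members can be set side by side, one new bond at a time, and then atom by atom over the four carbons that carry the new bonds. The two members are about the same in the share of its change in bond order that C2-C4 has made, the share of its change in bond order that C7-C1 has made, the charge on C2, the charge on C7, the charge on C4 and the charge on C1, all at the transition state.

How far along the path do these saddle points stand? The transition state is early in both members.

Where does the step end? The products are `C[C:3]1=[CH:9][CH2:2][C@@H:4]2C(=O)NC(=O)[C@@H:1]2[CH2:7]1` and `O=C1NC(=O)[C@@H:4]2[CH2:2][CH:9]=[C:3](Br)[CH2:7][C@H:1]12`, each with a new six-membered ring fused to the imide ring. C9-C3 rises to a double bond, while C2-C9, C3-C7 and C4-C1 drop to single bonds. For the energy of this whole change, the reaction energy in electronic energy between the separate, relaxed molecules of the two sides at ωB97M-V/def2-TZVP//B3LYP-D3(BJ)/def2-SVP in the gas phase for the methyl member, -51.3 kcal/mol, and that for the bromo member, -50.7 kcal/mol, are about the same.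

One last reading remains, with the barrier taken from the method that optimised the structures. The barrier in electronic energy above the separated molecules at B3LYP-D3(BJ)/def2-SVP in the gas phase for the methyl member, 4.8 kcal/mol, is lower than that for the bromo member, 6.0 kcal/mol.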